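`C[C@H](Nc1nc2c[c:7]([Cl:4])c(F)cc2s1)C1CCCCC1.C[S-:8]`

C7-S8 and C7-Cl4 are the two bonds on our board today, in the step we draw as `C[C@H](Nc1nc2c[c:7]([Cl:4])c(F)cc2s1)C1CCCCC1.C[S-:8]>>C[C@H](Nc1nc2c[c:7]([S:8]C)c(F)cc2s1)C1CCCCC1.[Cl-:4]`. C7-S8 forms and C7-Cl4 breaks. The drawing shows an attack of an anionic nucleophile on an aromatic carbon that bears a halogen. Let us look around the reacting carbon. C7 belongs to the benzene ring of the substrate and carries Cl4. One ring neighbour of C7 carries fluorine, and the other carries hydrogen. The benzene ring is fused to a five-membered ring holding one nitrogen and one sulfur, and that ring bears the amino group with its stereocentre and cyclohexyl ring. In the methanethiolate, S8 carries a methyl group and the formal negative charge. On the product side, S8 is bonded to C7 and Cl4 stands alone as chloride.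

So we have some questions to put. How long are the two bonds at the transition state? How far has each one changed there? Which partner gives up charge? How high is the barrier, and where does the step finish?

Let us take the lengths. In the reactant we have C7-Cl4 measuring 1.74 Å at the reactant end of the path, and in the product we have C7-S8 measuring 1.77 Å at the product end of the path. The saddle point shows lengths of 2.33 Å for C7-S8 and 1.80 Å for C7-Cl4 at the transition state. Before we go further, we fix our terms: bond orders (Wiberg) and charges are from GFN2-xTB. At the saddle point we read C7-S8 with a bond order of 0.41 at the transition state and C7-Cl4 with a bond order of 0.90. And the charge? The methanethiolate has given up charge at the transition state, and the substrate has taken up charge at the transition state.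

Now we turn to the energies, and we fix those terms too: numbers mean free energy (298 K, 1 atm, low modes after Grimme), gas phase, with barriers from the separated molecules, save where noted. OrbMol v2, a neural network potential, gave the geometries and energies. For this step we find a barrier of 15.5 kcal/mol. Across the two sides of the drawn equation, we read a -28.9 kcal/mol reaction energy between the separate, relaxed molecules of the two sides. Only one starting conformer was followed. The potential was trained to reproduce ωB97M-V/def2-TZVPD results. The energy of the saddle point was lowered by three tenths of a kcal/mol, a correction fitted to DFT on steps of this kind.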